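`Br[C:1]#[N+:9][O-:5].C/[CH:4]=[N:3]/c1ccccc1>>C[C@@H:4]1[O:5][N:9]=[C:1](Br)[N:3]1c1ccccc1`

`[CH:1]#[N+:9][O-:5].C/[CH:4]=[N:3]/c1ccccc1>>C[C@@H:4]1[O:5][N:9]=[CH:1][N:3]1c1ccccc1`

One class holds both reactions shown: taken from left to right as drawn, either one is a 1,3-dipolar cycloaddition of a nitrile oxide to an imine.

The same imine stands on the left-hand side of the bromo member and of the hydrogen member: C4 carries a methyl group and is doubly bonded to N3, which carries a phenyl ring. Its partner on that side is a nitrile oxide, a chain of three atoms with a triple bond C1-N9, a single bond N9-O5, a formal positive charge on N9 and a formal negative charge on O5. The right-hand side of each member is one molecule without formal charges, a ring of five atoms in the sequence C4, O5, N9, C1, N3. Two bonds are new on the right-hand side: C1-N3 and O5-C4. N3-C4 drops to a single bond, and C1-N9, triple on the left-hand side, is a double bond on the right-hand side. Every pair of atoms bonded on the left-hand side stays bonded on the right-hand side. The one group that differs sits on C1, an atom whose bonds change: bromine in the bromo member, hydrogen in the hydrogen member. On the left-hand side this group stands at the end of the chain; on the right-hand side it stands on the ring atom between N9 and N3.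

Two reaction energies within 1.0 kcal/mol of each other are too close to call; otherwise the more negative one is named as the lower; for both members the reaction energy is taken between the separate, relaxed molecules of the two sides, right-hand side less left-hand side; the reaction energies compared come from the single level B3LYP-D3(BJ)/def2-SVP, for the gas phase; reactants and products keep the structures optimised at B3LYP-D3(BJ)/def2-SVP, where their harmonic frequencies are computed as well; the conditions behind a free energy are an ideal gas at 1 atm for each molecule, and 298.15 K; both reactions join two molecules into one; the entropy lost with the free motion of two molecules enters only the free energy, with a plus sign. In electronic energy, -44.6 kcal/mol is computed as the reaction energy of the bromo member, -41.1 kcal/mol as that of the hydrogen member; the bromo member's reaction energy is the lower of the two, by 3.5 kcal/mol. The bromo member has a reaction energy of -27.9 kcal/mol in free energy, the hydrogen member one of -24.3 kcal/mol; the bromo member's reaction energy is the lower of the two, by 3.6 kcal/mol. On paper, the hydrogen member's reaction forwards and the bromo member's backwards add up to an exchange, whose energy is the hydrogen member's reaction energy less the bromo member's. Between electronic energy and free energy the shifts in reaction energy are +16.7 kcal/mol for the bromo member, +16.8 kcal/mol for the hydrogen member; the difference reads +3.5 kcal/mol in electronic energy and +3.6 kcal/mol in free energy and so changes by 0.1 kcal/mol. In this class, where 79 pairs of 66 reactions are counted, the median shift of a reaction energy is 17.2 kcal/mol in size, the median change of a difference 0.8 kcal/mol; eight in ten differences change by 1.9 kcal/mol or less; 66 pairs can be ranked in electronic energy, and in free energy the ranking is unchanged in 57, reversed in none and lost, as too close, in 9; this pair was itself counted. For a pair of the class that was not counted, carry the difference in electronic energy over unchanged; eight times out of ten the difference in free energy lies within 1.9 kcal/mol of that; the lower member stays the lower in 57 of 66 pairs that can be ranked; for a single reaction energy the median shift is 17.2 kcal/mol, two times the difference's 0.8 kcal/mol or more; whether the harmonic treatment is right in itself, these counts do not say. This pair: a change of 0.1 kcal/mol in the difference, within the 1.9 kcal/mol that covers eight pairs in ten; and the bromo member keeps the lower reaction energy from electronic energy to free energy.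

How often such an estimate holds was counted on some computed cases of the class; for further cases it may hold less often.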